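The reactant `C[C:8]1(CC(N)=O)[NH:6][O:5]1` holds a three-membered ring made of one carbon, one oxygen and one nitrogen. The ring carbon C8 carries a methyl group and a methylene group, and the methylene group leads on to a primary amide. The ring nitrogen N6 carries a hydrogen atom and is joined to the ring oxygen O5. In the product `C/[C:8](CC(N)=O)=[NH+:6]/[O-:5]` the ring is gone. The bond C8-O5 breaks, and no bond forms in its place. As drawn, C8-N6 rises to a double bond, N6 takes a formal positive charge and O5 a formal negative one, while O5 stays attached to N6. The labelled reaction is `C[C:8]1(CC(N)=O)[O:5][NH:6]1>>C/[C:8](CC(N)=O)=[NH+:6]/[O-:5]`.

The forecaster reasoned that the cleavage would be heterolytic in character, with positive charge developing at C8 and negative charge at O5. It reasoned that the lone pair on N6 would feed into the carbon-nitrogen bond as the oxygen departs. The two alkyl groups on C8 were expected to stabilise the positive character there and to pull the barrier down. The amide was thought to count for little, since it is not conjugated with C8. The forecaster argued that a polar sigma bond would have to stretch before the new pi bond could pay back, and that charge separation without a surrounding medium would be costly. The transition state should lie midway along the stretch, the forecaster thought, since it judged the reaction to release only a small amount of energy. Stretching, flattening at carbon and build-up of charge were expected to go on as one single stage.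

Two conventions are needed for following the path. For the energies, energies are given in electronic energy at B3LYP-D3(BJ)/def2-SVP in the gas phase, unless something else is named, and a barrier is counted from the minimum at the reactant end of the path. For the bonds, by bond order is meant the Wiberg bond order in the IAO basis.

The thing to watch is the separation of the ring carbon and the ring oxygen. Near the reactant end, 2% into the stretch of the path in which the bonds change, the electronic energy at B3LYP-D3(BJ)/def2-SVP in the gas phase stands at 9.5 kcal/mol above the minimum at the reactant end of the path; C8-O5 is 1.49 Å long (bond order 0.88). The same bond is the one to look at again further toward the product end, together with the energy reached there. At that point, 72% into the stretch of the path in which the bonds change, the electronic energy at B3LYP-D3(BJ)/def2-SVP in the gas phase stands at 34.4 kcal/mol above the minimum at the reactant end of the path; C8-O5 is 1.90 Å long (bond order 0.56).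

How high is the top of the path? The saddle point corresponds to a barrier in electronic energy above the minimum at the reactant end of the path at B3LYP-D3(BJ)/def2-SVP in the gas phase that comes to 36.7 kcal/mol. A single-point energy on the same geometries yields a barrier in electronic energy above the minimum at the reactant end of the path at ωB97M-V/def2-TZVP//B3LYP-D3(BJ)/def2-SVP in the gas phase that comes to 40.0 kcal/mol. On the height, the blind forecast of 30.0 kcal/mol for the barrier in electronic energy above the minimum at the reactant end of the path at B3LYP-D3(BJ)/def2-SVP in the gas phase lies 6.7 kcal/mol under the calculated value.

Where on the path does the top stand? The analysis of the bond changes says that the transition state comes at 91% of the stretch of the path in which the bonds change. The blind forecast that the transition state would be central does not hold: judged by how far the bond changes have come, the transition state is late.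

As regards the course of the bond changes, the forecast that the path would run in one stage holds: along the path the bonds change in one stage.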